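Two bonds have to be made and one broken in `C[C:6]#[CH:1].c1coc(O[BH:9]Oc2ccco2)c1>>C[C:6](=[CH2:1])[B:9](Oc1ccco1)Oc1ccco1`: C6-B9 and C1-H9 form, and B9-H9 breaks. As drawn, from left to right, this step is a hydroboration of an alkyne by a free monomeric borane, boron and hydrogen adding to one side over four centres. The alkyne is propyne, `[CH:1]#[C:6]C`, a three-carbon chain whose triple bond C6-C1 lies at one end. C1 is the terminal carbon and bears one hydrogen; C6 is the internal carbon and bears the methyl group. The borane, `c1coc(O[BH:9]Oc2ccco2)c1`, has one boron atom, B9, with three substituents: the hydrogen H9 and two oxygen atoms. Each of these oxygens links B9 to a furan ring, a five-membered ring of four carbons and one oxygen, and it is attached at the ring carbon next to that ring oxygen. The two furyloxy groups on B9 are identical. The hydrogen on boron passes to the terminal carbon, and boron goes to the internal one. New in the product, `[CH2:1]=[C:6](C)[B:9](Oc1ccco1)Oc1ccco1`, are the C6-B9 and C1-H9 bonds, and C6-C1 is now a double bond. C1 has become a terminal methylene carbon with two hydrogens, the former H9 among them. C6 bears the methyl group and B9, and B9 bears C6 in place of H9 beside its two oxygens. Geometries from B3LYP-D3(BJ)/def2-SVP; on them electronic energies in the gas phase, barriers from the separated molecules. -7.8 kcal/mol: by so much this step's barrier moves from B3LYP/def2-SVP, 28.3 kcal/mol, to B3LYP-D3(BJ)/def2-SVP, 20.5 kcal/mol. In its class 126 steps are computed alike, median move -6.3 kcal/mol; the middle eight tenths reach from -8.4 kcal/mol to -5.3 kcal/mol: this step lies inside that span. What carries over to a next step computed alike is the barrier at B3LYP/def2-SVP plus the class's median, with an allowance of 2.1 kcal/mol, as an estimate of the barrier at B3LYP-D3(BJ)/def2-SVP: of the steps counted, eight of ten or more bear that out. Taken as it is, this step's barrier at B3LYP/def2-SVP misses the one at B3LYP-D3(BJ)/def2-SVP by 7.8 kcal/mol; the sum with the median, 22.0 kcal/mol, is 1.5 kcal/mol off, within the allowance. This step is one of the 126 steps counted.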